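The chain in `C[C:4](/[CH:5]=[CH:6]\[CH:11]=[C:9](\OC(F)(F)F)[CH:7]=[CH2:2])=[CH2:8]>>C/[C:4]1=[CH:5]/[CH:6]=[CH:11]\[C:9](OC(F)(F)F)=[CH:7]/[CH2:2][CH2:8]1` ends in two methylene carbons, C2 and C8, and these are the atoms that join. C8 is bonded to C4, which carries a methyl group. C2 is bonded to C7, which carries a hydrogen, and the next carbon along, C9, carries the trifluoromethoxy group. Between C4 and C9 lie C5, C6 and C11, each with a single hydrogen. Neither methylene end bears a substituent of its own. C2-C8 is the new bond. The product is an eight-membered ring that keeps the methyl group and the trifluoromethoxy group. C2-C7, C9-C11, C6-C5 and C4-C8 each drop to a single bond. C7-C9, C11-C6 and C5-C4 each rise to a double bond. As drawn, from left to right, this step is an 8 pi electrocyclic ring closure of an octatetraene. The barrier is counted from the lowest conformer of the tetraene; the reactant end of the computed path is a coiled form of the chain that lies above that conformer, so the small height over that end is not the barrier of the reaction. The saddle point and the minima on both sides were optimised at B3LYP-D3(BJ)/def2-SVP, and each further level is a single point on those structures. How high does the saddle point stand above the tetraene, and what is the energy of the whole step? What does each further level give for the same two quantities, and by how much does its barrier differ from the value at the level of the optimisation? Unless something else is named, barriers are counted from the reactant at its lowest located minimum and given in electronic energy, in the gas phase, at B3LYP-D3(BJ)/def2-SVP. At the saddle point of the ring closure, the calculation gives a barrier that comes to 10.6 kcal/mol in electronic energy above the reactant at its lowest located minimum at B3LYP-D3(BJ)/def2-SVP in the gas phase. Across the whole step, the optimised structures carry a -15.0 kcal/mol reaction energy in electronic energy between the reactant and the product, each at its lowest located minimum at B3LYP-D3(BJ)/def2-SVP in the gas phase. The first single point uses B3LYP/6-31G(d). For the saddle point it yields a barrier that comes to 13.2 kcal/mol in electronic energy above the reactant at its lowest located minimum at B3LYP/6-31G(d)//B3LYP-D3(BJ)/def2-SVP in the gas phase. Set against B3LYP-D3(BJ)/def2-SVP, B3LYP/6-31G(d)//B3LYP-D3(BJ)/def2-SVP raises the barrier, counted from the reactant at its lowest located minimum, by 2.6 kcal/mol; both barriers are in electronic energy in the gas phase. For the whole step, this single point has a -12.8 kcal/mol reaction energy in electronic energy between the reactant and the product, each at its lowest located minimum at B3LYP/6-31G(d)//B3LYP-D3(BJ)/def2-SVP in the gas phase. The second single point uses M06-2X/6-31G(d). On the saddle point, this calculation arrives at a barrier that comes to 11.8 kcal/mol in electronic energy above the reactant at its lowest located minimum at M06-2X/6-31G(d)//B3LYP-D3(BJ)/def2-SVP in the gas phase. Set against B3LYP-D3(BJ)/def2-SVP, M06-2X/6-31G(d)//B3LYP-D3(BJ)/def2-SVP raises the barrier, counted from the reactant at its lowest located minimum, by 1.2 kcal/mol; both barriers are in electronic energy in the gas phase. Its counterpart for the whole step is a -19.5 kcal/mol reaction energy in electronic energy between the reactant and the product, each at its lowest located minimum at M06-2X/6-31G(d)//B3LYP-D3(BJ)/def2-SVP in the gas phase.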